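`COC(=O)[N-:9][N+:1](C)=[CH2:6].Fc1ccccc1[C:7]#[CH:3]>>COC(=O)[N:9]1[N:1](C)[CH2:6][C:7](c2ccccc2F)=[CH:3]1`

`COC(=O)[N-:9][N+:1](C)=[CH2:6].N#CC[C:7]#[CH:3]>>COC(=O)[N:9]1[N:1](C)[CH2:6][C:7](CC#N)=[CH:3]1`

The two reactions shown share their class: either one, taken from left to right as drawn, is a 1,3-dipolar cycloaddition of an azomethine imine to an alkyne.

The one change between the two reactions is the group on C7: the 2-fluorophenyl member carries a 2-fluorophenyl ring there, the cyanomethyl member a cyanomethyl group. Each member has two separate molecules on its left-hand side. One is the azomethine imine, common to both, with a formal negative charge on N9, a formal positive charge on N1 and a double bond between N1 and the methylene carbon C6. The other is a terminal alkyne, with a triple bond between C7 and C3 and a hydrogen on C3. On the right-hand side of each member stands one neutral molecule with a five-membered ring of N9, N1, C6, C7 and C3. For both members, the right-hand side has two bonds that the left-hand side has not: C6-C7 and N9-C3. C6-N1 drops to a single bond, and C7-C3 drops to a double bond. The two formal charges are gone.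

On both sides the varied group is bonded to C7, so it stands on an atom whose bonds change. In the 2-fluorophenyl member, the fluorine stands on the ring carbon next to the one bonded to C7. In the cyanomethyl member, a methylene carbon is bonded to C7, and the cyano group stands on that methylene carbon.

The four numbers rest on the structures optimised in the gas phase; the level B3LYP-D3(BJ)/def2-SVP and electronic energy are common to the four reaction energies; two reaction energies within 1.0 kcal/mol of each other are too close to call; otherwise the more negative one is named as the lower; for both members the reaction energy is taken between the separate, relaxed molecules of the two sides, right-hand side less left-hand side.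

In the gas phase the reaction energy of the 2-fluorophenyl member is -67.4 kcal/mol and that of the cyanomethyl member -71.4 kcal/mol: the cyanomethyl member is lower in reaction energy by 4.0 kcal/mol.

In a conductor-like polarizable continuum model of acetonitrile, -61.8 kcal/mol is computed as the reaction energy of the 2-fluorophenyl member, -65.5 kcal/mol as that of the cyanomethyl member: a difference of 3.7 kcal/mol, and the cyanomethyl member lies lower.

Subtracting the 2-fluorophenyl member's reaction energy from the cyanomethyl member's gives the energy of a formal exchange: the cyanomethyl member's reaction forwards, the 2-fluorophenyl member's backwards.

From the gas phase to the conductor-like model of acetonitrile, +5.6 kcal/mol is the shift of the 2-fluorophenyl member's reaction energy and +5.9 kcal/mol that of the cyanomethyl member's: the difference goes from -4.0 kcal/mol to -3.7 kcal/mol, a change of 0.3 kcal/mol.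

For this class the count runs over 263 pairs, which draw on 257 reactions: 0.6 kcal/mol is the median size of a difference's change, 5.7 kcal/mol that of a reaction energy's shift; in eight pairs out of ten the change is 1.3 kcal/mol or less; 197 pairs can be ranked in the gas phase, and in the conductor-like model of acetonitrile the ranking is unchanged in 179, reversed in none and lost, as too close, in 18; the pairs counted for the class include this pair.

Looking ahead to the next pair of this class, carry the difference in the gas phase over unchanged; eight times out of ten the difference in the conductor-like model of acetonitrile lies within 1.3 kcal/mol of that; the ranking is kept in 179 of 197 ranked pairs; a difference changes by 0.6 kcal/mol in the median, a reaction energy on its own shifts by 5.7 kcal/mol: at least twice as much; whether the continuum model is right in itself, these counts do not say.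

Carried over unchanged, this pair's difference would be off by 0.3 kcal/mol, within the 1.3 kcal/mol allowed; in the gas phase as in the conductor-like model of acetonitrile, the lower reaction energy belongs to the cyanomethyl member.

How often such an estimate holds was counted on some computed cases of the class; for further cases it may hold less often.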